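Two bonds have to be made in `CO[c:7]1[cH:3][cH:1]o[cH:8]1.Fc1cccc(C[CH:6]=[O:5])c1>>CO[C:7]1=[CH:3][C@@H:1]2O[C@H:8]1[O:5][C@H:6]2Cc1cccc(F)c1`: C1-C6 and C8-O5. No bond breaks outright. C6-O5 drops to a single bond, C1-C3 and C7-C8 each drop to a single bond, and C3-C7 rises to a double bond.

What do the structures say about the partners? In the furan ring, C1 and C8 are the two carbons bonded to the ring oxygen, and the methoxy group stands on C7. In the aldehyde, C6 carries the methylene group that leads to the fluorinated benzene ring. Once C1 and C8 are linked through C6 and O5, the product holds a new six-membered ring of C1, C3, C7, C8, O5 and C6, and the ring oxygen bridges C1 and C8.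

The step drawn here, read from left to right, is a hetero-Diels-Alder reaction of a diene with a heterodienophile.

Where was the path located? The saddle point and the minima on both sides were optimised at B3LYP-D3(BJ)/def2-SVP in the gas phase. At the saddle point the reacting atoms form a ring of six atoms, and its shape is exo. Every other level is a single point on those geometries.

How high is the barrier at the level of the optimisation? The setting, unless another is named: electronic energy, B3LYP-D3(BJ)/def2-SVP, the gas phase, with a barrier measured from the separated molecules. The calculation arrives at a barrier of 21.3 kcal/mol in electronic energy above the separated molecules at B3LYP-D3(BJ)/def2-SVP in the gas phase.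

What do the single points give for this same saddle point? One of them gives a barrier of 29.7 kcal/mol in electronic energy above the separated molecules at B3LYP/def2-SVP//B3LYP-D3(BJ)/def2-SVP in the gas phase. A second, with another basis set, gives a barrier of 20.2 kcal/mol in electronic energy above the separated molecules at B3LYP-D3(BJ)/6-31G(d)//B3LYP-D3(BJ)/def2-SVP in the gas phase. A third, with another functional, gives a barrier of 17.9 kcal/mol in electronic energy above the separated molecules at PBE0-D3(BJ)/def2-SVP//B3LYP-D3(BJ)/def2-SVP in the gas phase.

Now the two ends of the step: what separates the aldehyde and the furan from the bicyclic product? The level of the optimisation has a reaction energy of -1.4 kcal/mol in electronic energy between the separate, relaxed molecules of the two sides at B3LYP-D3(BJ)/def2-SVP in the gas phase. The single points, in the same sequence, have a reaction energy of 5.4 kcal/mol in electronic energy between the separate, relaxed molecules of the two sides at B3LYP/def2-SVP//B3LYP-D3(BJ)/def2-SVP in the gas phase. Next stands a reaction energy of -3.8 kcal/mol in electronic energy between the separate, relaxed molecules of the two sides at B3LYP-D3(BJ)/6-31G(d)//B3LYP-D3(BJ)/def2-SVP in the gas phase. The third single point brings a reaction energy of -9.5 kcal/mol in electronic energy between the separate, relaxed molecules of the two sides at PBE0-D3(BJ)/def2-SVP//B3LYP-D3(BJ)/def2-SVP in the gas phase.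

How large is each shift of the barrier against the level of the optimisation? For the single point named at the start, from B3LYP-D3(BJ)/def2-SVP to B3LYP/def2-SVP//B3LYP-D3(BJ)/def2-SVP the barrier, counted from the separated molecules, rises by 8.4 kcal/mol; both barriers are in electronic energy in the gas phase. With the other basis set, from B3LYP-D3(BJ)/def2-SVP to B3LYP-D3(BJ)/6-31G(d)//B3LYP-D3(BJ)/def2-SVP the barrier, counted from the separated molecules, falls by 1.1 kcal/mol; both barriers are in electronic energy in the gas phase. With the other functional, from B3LYP-D3(BJ)/def2-SVP to PBE0-D3(BJ)/def2-SVP//B3LYP-D3(BJ)/def2-SVP the barrier, counted from the separated molecules, falls by 3.4 kcal/mol; both barriers are in electronic energy in the gas phase.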